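`CC[C:8]1(CC)[CH2:7][C:9](=O)[CH2:2]1`

Two bonds have to break, C7-C8 and C2-C9, in the reaction as drawn: `CC[C:8]1(CC)[CH2:7][C:9](=O)[CH2:2]1>>CC[C:8](CC)=[CH2:2].O=[C:9]=[CH2:7]`.

The step drawn here, read from left to right, is a [2+2] cycloreversion of a cyclobutanone to a ketene and an alkene.

What is the molecule on the left? It is a cyclobutanone, `CCC1(CC)CC(=O)C1`, whose ring holds four carbon atoms, one of them a carbonyl carbon.

What stands on the right? Two molecules, the alkene `[CH2:2]=[C:8](CC)CC` and the ketene `[CH2:7]=[C:9]=O`. The alkene holds C8 and C2; the ketene holds C7 and C9, with the oxygen on C9.

Which bonds are new? Between atoms that were apart, none: C8-C2 rises to a double bond in the alkene and C7-C9 rises to a double bond in the ketene, and each of these pairs is already bonded in the ring.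

What sits at the reacting atoms? C8 carries two ethyl groups, C9 the carbonyl oxygen, and C2 and C7 are methylene carbons with two hydrogens each.

For both reaction energies the reactant side's energy is taken off the product side's: a difference between the separate, relaxed molecules of the two sides; the geometries, the harmonic frequencies and the energies all come from one level, B3LYP-D3(BJ)/def2-SVP in the gas phase; throughout this class one molecule becomes two.

The electronic reaction energy of this step, 26.3 kcal/mol, becomes 21.8 kcal/mol with zero-point energy: the correction amounts to -4.5 kcal/mol.

The correction is a change in zero-point energy, the energy that every vibration keeps even at absolute zero: where one molecule splits, some of its vibrations turn into translation and rotation of the two parts, which takes from the product side's zero-point energy.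

Whatever the class, over 8,144 computed steps in which one molecule becomes two, the largest with 24 non-hydrogen atoms, the median of the corrections is -3.8 kcal/mol and four in five fall between -5.0 kcal/mol and -2.4 kcal/mol; without a class to go by, the estimate is the electronic reaction energy less 3.8 kcal/mol, give or take 1.4 kcal/mol.

In this class by itself 53 steps are counted: a median correction of -4.6 kcal/mol, with four in five from -5.0 kcal/mol to -4.4 kcal/mol; this step lies inside that range.

Knowing the class sharpens the estimate: take 4.6 kcal/mol off the electronic reaction energy of a further step to reach the one with zero-point energy, margin 0.4 kcal/mol, as far as that range reaches from the median; neither margin says how accurate a reaction energy is at this level: each measures the spread of the correction.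

For this step the count of molecules alone leads to 22.5 kcal/mol, the calculation to 21.8 kcal/mol: a gap of 0.7 kcal/mol, inside the count's margin of 1.4 kcal/mol.

With the class known, 26.3 kcal/mol less 4.6 kcal/mol comes to 21.7 kcal/mol, which leaves 0.1 kcal/mol to the computed 21.8 kcal/mol, inside the class's margin of 0.4 kcal/mol; the nearer estimate is the class's.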